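`CO[c:3]1o[cH:4][cH:1][cH:6]1.C/[N:5]=[CH:9]/c1cccnc1`

Notes to self: one saddle point, the same structures, several levels.

The ring to watch at the saddle point has six atoms, C3, C6, C1 and C4 from one molecule and C9 and N5 from the other, in the step `CO[c:3]1o[cH:4][cH:1][cH:6]1.C/[N:5]=[CH:9]/c1cccnc1>>CO[C@@:3]12O[C@@H:4]([CH:1]=[CH:6]1)[C@H:9](c1cccnc1)[N:5]2C`. As drawn, from left to right, this step is a hetero-Diels-Alder reaction of a diene with a heterodienophile. The transition state is exo.

Reading the drawing: C3 carries the methoxy group and C4 carries a hydrogen, and both are bonded to the oxygen of the five-membered ring. In the other molecule, N5 carries a methyl group and C9 carries the pyridine ring. Two bonds form: C4-C9 joins the hydrogen-bearing ring carbon to the carbon of the imine, and C3-N5 joins the methoxy-bearing ring carbon to its nitrogen. C1-C6 rises to a double bond. C4-C1 and C6-C3 each drop to a single bond, and so does C9-N5. The ring oxygen stays on C3 and C4 and ends up as a bridge in the product.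

Geometry: the saddle point and the minima on both sides were optimised at B3LYP-D3(BJ)/def2-SVP, and every other level here is a single point on those structures. Open questions for later me: how high is the barrier at each level, what does the reaction energy come to at each, and how far does each barrier lie from the value at the geometry's own level?

The level is B3LYP-D3(BJ)/def2-SVP in the gas phase, the energies are given in electronic energy and a barrier is counted from the separated molecules, unless something else is named. The reference value for the climb is an 18.5 kcal/mol barrier in electronic energy above the separated molecules at B3LYP-D3(BJ)/def2-SVP in the gas phase. Next on the same structures comes a 29.7 kcal/mol barrier in electronic energy above the separated molecules at B3LYP/def2-SVP//B3LYP-D3(BJ)/def2-SVP in the gas phase. A change of basis set brings an 18.3 kcal/mol barrier in electronic energy above the separated molecules at B3LYP-D3(BJ)/6-31G(d)//B3LYP-D3(BJ)/def2-SVP in the gas phase. The last single point, with another functional and another basis set, gives a 21.6 kcal/mol barrier in electronic energy above the separated molecules at ωB97M-V/def2-TZVP//B3LYP-D3(BJ)/def2-SVP in the gas phase.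

Now the two ends of the path, in the same order of levels. The calculation starts with a reaction energy that comes to -4.2 kcal/mol in electronic energy between the separate, relaxed molecules of the two sides at B3LYP-D3(BJ)/def2-SVP in the gas phase. Then there is a reaction energy that comes to 6.6 kcal/mol in electronic energy between the separate, relaxed molecules of the two sides at B3LYP/def2-SVP//B3LYP-D3(BJ)/def2-SVP in the gas phase. The third entry is a reaction energy that comes to -4.9 kcal/mol in electronic energy between the separate, relaxed molecules of the two sides at B3LYP-D3(BJ)/6-31G(d)//B3LYP-D3(BJ)/def2-SVP in the gas phase. Closing this set is a reaction energy that comes to -8.7 kcal/mol in electronic energy between the separate, relaxed molecules of the two sides at ωB97M-V/def2-TZVP//B3LYP-D3(BJ)/def2-SVP in the gas phase.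

Back to the barrier, this time as shifts against the geometry's own level, once more in that order. Going from B3LYP-D3(BJ)/def2-SVP to B3LYP/def2-SVP//B3LYP-D3(BJ)/def2-SVP, in electronic energy in the gas phase, raises the barrier, counted from the separated molecules, by 11.2 kcal/mol. With the basis set changed, going from B3LYP-D3(BJ)/def2-SVP to B3LYP-D3(BJ)/6-31G(d)//B3LYP-D3(BJ)/def2-SVP, in electronic energy in the gas phase, moves the barrier, counted from the separated molecules, by 0.2 kcal/mol: the two values count as about the same. For the last single point, going from B3LYP-D3(BJ)/def2-SVP to ωB97M-V/def2-TZVP//B3LYP-D3(BJ)/def2-SVP, in electronic energy in the gas phase, raises the barrier, counted from the separated molecules, by 3.1 kcal/mol.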